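`C1CCC([C@@H:2]([CH:4]=[CH2:1])[S:6][C:9]#[N:7])C1`

One group separates these two reactions: the group on C2. In the cyclopentyl member it is a saturated ring of five carbons, `C1CCC([C@@H:2]([CH:4]=[CH2:1])[S:6][C:9]#[N:7])C1>>C1CCC(/[CH:2]=[CH:4]/[CH2:1][N:7]=[C:9]=[S:6])C1`, and in the 3-furyl member it is a five-membered ring that holds one oxygen, `c1cc([C@H:2]([CH:4]=[CH2:1])[S:6][C:9]#[N:7])co1>>c1cc(/[CH:2]=[CH:4]/[CH2:1][N:7]=[C:9]=[S:6])co1`.

Everything else is shared. C2 bears S6, S6 bears the cyano carbon C9, and C9 is triple-bonded to N7. C2 also bears C4, which is double-bonded to the end carbon C1. The step carries the sulfur-carbon-nitrogen unit from one end of this three-carbon chain to the other: S6-C2 breaks and N7-C1 forms, and the reacting atoms form a ring of six atoms at the transition state. In the same step C2-C4 rises to a double bond, C4-C1 drops to a single bond, C9-S6 rises to a double bond and N7-C9 drops to a double bond. The changed group sits directly on C2, an atom that loses a bond.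

What does this change do to the barrier, and what does it do at the bonds that break and form? For the energies, unless something else is named, an energy here is an electronic energy at ωB97M-V/def2-TZVP on geometries from B3LYP-D3(BJ)/def2-SVP in the gas phase and a barrier is counted from the reactant at its lowest located minimum. From the cyclopentyl member to the 3-furyl member the barrier in electronic energy above the reactant at its lowest located minimum at ωB97M-V/def2-TZVP//B3LYP-D3(BJ)/def2-SVP in the gas phase goes down by 2.8 kcal/mol, from 24.8 kcal/mol to 22.0 kcal/mol.

Now the two saddle points. To describe how a bond changes and where charge sits, by bond order is meant the Wiberg bond order in the IAO basis, by charge the IAO charge, at B3LYP-D3(BJ)/def2-SVP. The group stands on C2. The next bond to ask about is S6-C2. Then comes N7-C1, at the other end of the chain. How far has each come, and what charge sits on the atoms that carry them? The two members are about the same in the share of its change in bond order that N7-C1 has made, the share of its change in bond order that S6-C2 has made, the charge on N7, the charge on S6, the charge on C2 and the charge on C1, all at the transition state.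

Do the breaking bond and the forming bond keep pace inside each member? S6-C2 is further along than N7-C1 at the transition state of the cyclopentyl member, and S6-C2 is further along than N7-C1 at the transition state of the 3-furyl member.

Where along the path does the saddle point lie? The transition state is central in both members.

Where does the step end? In each product N7 is bonded to C1 and to C9, C9 is double-bonded to S6, and a double bond joins C2 and C4. For the energy of the whole change, the reaction energy in electronic energy between the reactant and the product, each at its lowest located minimum at ωB97M-V/def2-TZVP//B3LYP-D3(BJ)/def2-SVP in the gas phase for the cyclopentyl member, -4.4 kcal/mol, is higher than that for the 3-furyl member, -7.7 kcal/mol.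

Does the barrier look the same in the energies of the geometry optimisation itself? The barrier in electronic energy above the reactant at its lowest located minimum at B3LYP-D3(BJ)/def2-SVP in the gas phase for the 3-furyl member, 11.6 kcal/mol, is lower than that for the cyclopentyl member, 16.3 kcal/mol.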